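Both reactions take ethane, `CC`, and a nitroso partner. Written out with labels, one of them is `[CH3:7][CH3:8].CC(N)(N)[N:6]=[O:3]>>[CH2:7]=[CH2:8].CC(N)(N)[NH:6][OH:3]`. H7 leaves C7 and goes to N6. H8 leaves C8 and goes to O3. The reacting atoms form a ring of six atoms at the transition state. The one thing that differs is the group on N6, an atom that receives a new bond. In `CC(N)(N)[N:6]=[O:3]` N6 is bonded to a saturated carbon that carries a methyl group and two amino groups. In `NO[N:6]=[O:3]` N6 is bonded to an oxygen that carries an amino group.

What would one expect from the drawings alone? The forecaster reasoned that ethane offers no help on either carbon and that the nitroso partner should decide the barrier. It reasoned that a lone pair on the oxygen next to N6 would delocalise into the nitrogen-oxygen double bond and steady the starting material. It thought that this oxygen would also pull density off N6 and make it a weaker taker of H7. The forecaster pictured the carbon-bound nitroso group as localised, with a nitrogen that should accept hydrogen readily. It expected the carbon-bound partner to have the clearly lower barrier.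

For the energies, the level is ωB97M-V/def2-TZVP//B3LYP-D3(BJ)/def2-SVP in the gas phase and the energies are given in electronic energy, unless something else is named; a barrier is counted from the complex of the two partners. On the question of which member comes first, the blind forecast that the 1,1-diaminoethyl member would have the lower barrier holds: the barrier in electronic energy above the complex of the two partners at ωB97M-V/def2-TZVP//B3LYP-D3(BJ)/def2-SVP in the gas phase for the aminooxy member, 60.4 kcal/mol, is higher than that for the 1,1-diaminoethyl member, 41.3 kcal/mol. In the calculation, the barrier in electronic energy above the complex of the two partners at ωB97M-V/def2-TZVP//B3LYP-D3(BJ)/def2-SVP in the gas phase of the aminooxy member lies 19.1 kcal/mol above that of the 1,1-diaminoethyl member. The blind forecast of 5.0 kcal/mol for the gap by which the 1,1-diaminoethyl member would lie below the other, both barriers taken in electronic energy above the complex of the two partners at ωB97M-V/def2-TZVP//B3LYP-D3(BJ)/def2-SVP in the gas phase, came out 14.1 kcal/mol too small.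

Where does each step end? The computed end points say that the reaction energy in electronic energy between the minima at the two ends of the path at ωB97M-V/def2-TZVP//B3LYP-D3(BJ)/def2-SVP in the gas phase for the aminooxy member, 25.9 kcal/mol, is higher than that for the 1,1-diaminoethyl member, 2.6 kcal/mol.

How far have the bonds at N6 come? Here bond orders are Wiberg bond orders in the IAO basis, at B3LYP-D3(BJ)/def2-SVP. For the new bond at the substituted atom, the share of its change in bond order that N6-H7 has made at the transition state of the 1,1-diaminoethyl member, 70%, and the share of its change in bond order that H7-N6 has made at the transition state of the aminooxy member, 74%, are about the same. For the bond that gives up the same hydrogen, the share of its change in bond order that C7-H7 has made at the transition state of the 1,1-diaminoethyl member, 72%, and that at the transition state of the aminooxy member, 75%, are about the same.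

What of the other hydrogen, H8? On the oxygen side, the share of its change in bond order that H8-O3 has made at the transition state of the aminooxy member, 48%, is larger than the share of its change in bond order that O3-H8 has made at the transition state of the 1,1-diaminoethyl member, 37%. On the carbon side, the share of its change in bond order that C8-H8 has made at the transition state of the aminooxy member, 51%, is larger than that at the transition state of the 1,1-diaminoethyl member, 39%.

How do the two transfers stand within each member? With the diaminoethyl group, at the transition state of the 1,1-diaminoethyl member, N6-H7 is further along than O3-H8, and C7-H7 is further along than C8-H8 at the transition state of the 1,1-diaminoethyl member. With the aminooxy group, H7-N6 is further along than H8-O3 at the transition state of the aminooxy member, and at the transition state of the aminooxy member, C8-H8 is less advanced than C7-H7.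

How evenly do the bonds change? The bond orders say that the synchronicity at the transition state of the aminooxy member, 0.87, is larger than that at the transition state of the 1,1-diaminoethyl member, 0.80. Over all four bonds, the mean share of their change in bond order that the four forming and breaking bonds have made at the transition state of the aminooxy member, 62%, is larger than that at the transition state of the 1,1-diaminoethyl member, 55%. As to position on the path, the transition state of the 1,1-diaminoethyl member is central, and the transition state of the aminooxy member is late.

Which bond's progress goes along with the barrier in this pair?

In this pair the lower barrier in electronic energy above the complex of the two partners at ωB97M-V/def2-TZVP//B3LYP-D3(BJ)/def2-SVP in the gas phase goes with the smaller share of its change in bond order that C8-H8 has made at the transition state.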